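What happens when `C=C[O-]` meets `CC1=CCCCC1=O`, and how high is the barrier?

Good question. Take the bonds that have to be made and broken, and read them off the reaction as drawn: `[CH2:1]=[CH:6][O-:7].C[C:10]1=[CH:3]CCC[C:5]1=[O:4]>>C[C:10]1=[C:5]([O-:4])CCC[C@H:3]1[CH2:1][CH:6]=[O:7]`. One bond forms, C1-C3, and it joins the methylene end of the anion to ring carbon C3. No bond is drawn as breaking. C1-C6 drops to a single bond, C3-C10 drops to a single bond, and C5-O4 drops to a single bond. C6-O7 rises to a double bond, and C10-C5 rises to a double bond.

Now see where each atom sits. In the anion, C1 is the methylene end, C6 carries one hydrogen, and O7 holds the formal negative charge. The other partner is a six-membered ring. In it, C5 is the carbonyl carbon with O4 on it, C10 is the neighbouring carbon and bears a methyl group, and C3 is joined to C10 by the ring double bond. In `C[C:10]1=[C:5]([O-:4])CCC[C@H:3]1[CH2:1][CH:6]=[O:7]`, the formal negative charge stands on O4, and O7 is the oxygen of an aldehyde group on the two-carbon chain attached to C3.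

The step drawn here, read from left to right, is a Michael addition of an enolate or phenolate through carbon.

Two conventions come in here. What follows is electronic energy at B3LYP-D3(BJ)/ma-def2-SVP (with p functions on hydrogen) in a conductor-like polarizable continuum model of dimethyl sulfoxide wherever nothing else is named, with each barrier counted from the complex of the two partners; the geometries were optimised in that medium too. Likewise, the charges are IAO charges and the bond orders are of Wiberg's kind, in the IAO basis.

Now take the atoms that have to join, C1 and C3, and watch the distance between them. 2% into the stretch of the path in which the bonds change, the electronic energy at B3LYP-D3(BJ)/ma-def2-SVP (with p functions on hydrogen) in a conductor-like polarizable continuum model of dimethyl sulfoxide stands at 2.7 kcal/mol above the complex of the two partners; C1-C3 is 2.82 Å long (bond order 0.05). Keep your eye on the same pair of atoms, C1 and C3, at the next stop on the climb. 49% into that stretch the energy stands at 8.7 kcal/mol; C1-C3 is 2.26 Å long (bond order 0.31). At 49% of that stretch the path is not yet at its end: the energy there lies 14.6 kcal/mol above the minimum at the product end of the path. Overall the calculation gives a -5.9 kcal/mol reaction energy in electronic energy between the minima at the two ends of the path at B3LYP-D3(BJ)/ma-def2-SVP (with p functions on hydrogen) in a conductor-like polarizable continuum model of dimethyl sulfoxide.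

Where on the path does the transition state lie? The transition state lies at 58% of the stretch of the path in which the bonds change. And how far have the bond changes come there? Judged by how far the bond changes have come, the transition state is central. Where does C1-C3 stand in its own change? C1-C3 reaches half of its change at 62% of the stretch of the path in which the bonds change. The path runs in one stage.

How high, then, is the barrier the two partners must pass? The climb comes out as a barrier in electronic energy above the complex of the two partners at B3LYP-D3(BJ)/ma-def2-SVP (with p functions on hydrogen) in a conductor-like polarizable continuum model of dimethyl sulfoxide that comes to 9.2 kcal/mol. Beside it stands a barrier in electronic energy above the complex of the two partners at ωB97M-V/def2-TZVP//B3LYP-D3(BJ)/ma-def2-SVP (with p functions on hydrogen) in a conductor-like polarizable continuum model of dimethyl sulfoxide that comes to 15.1 kcal/mol.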